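`COC/[N:2]=[C:7](\C)[O:1][C:9](C)=O>>COC[N:2]([C:7](C)=[O:1])[C:9](C)=O`

`C[C:9](=O)[O:1]/[C:7](C)=[N:2]/c1ccoc1>>C[C:9](=O)[N:2](c1ccoc1)[C:7](C)=[O:1]`

The two reactions shown share their class: either one, taken from left to right as drawn, is a Mumm rearrangement.

Same in both, the methoxymethyl member and the 3-furyl member: the left-hand side is one molecule with N2 double-bonded to C7, C7 carrying a methyl group and O1, and O1 carrying C9, the carbon of an acetyl group. The right-hand side is again one molecule, now with three single bonds at N2: one to C7, one to C9, one to the group that varies. C7 and C9 are each the carbonyl carbon of an acetyl group there.

Bond changes, noted once for both: N2-C9 forms, and O1-C9 is lost. C7-O1 rises to a double bond, and C7-N2 drops to a single bond.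

The one thing changed is the group on N2. In the methoxymethyl member, N2 is bonded to the methylene carbon of that group, with the ether oxygen next along the chain and a methyl at the end. In the 3-furyl member, N2 is bonded to a carbon of a five-membered ring holding one oxygen, with one ring carbon between that carbon and the ring oxygen. On both sides of each reaction the group sits directly on N2, one of the atoms whose bonds change.

Reactants and products keep the structures optimised at B3LYP-D3(BJ)/def2-SVP, at whichever level their energy is computed; one definition serves both members: right-hand side less left-hand side, taken between the reactant and the product, each at its lowest located minimum; lower means further towards the negative; at 1.0 kcal/mol or less apart, two reaction energies are too close to call; gas phase and electronic energy are common to the four reaction energies.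

The methoxymethyl member's reaction energy at M06-2X/def2-TZVP amounts to -17.4 kcal/mol, the 3-furyl member's to -12.2 kcal/mol: the methoxymethyl member is lower in reaction energy by 5.2 kcal/mol.

The reaction energies at ωB97M-V/def2-TZVP are -17.6 kcal/mol (the methoxymethyl member) and -13.3 kcal/mol (the 3-furyl member); the two differ by 4.3 kcal/mol, with the methoxymethyl member the lower.

The difference, the 3-furyl member's reaction energy less the methoxymethyl member's, is itself a reaction energy: that of a formal exchange, the 3-furyl member's reaction run forwards and the methoxymethyl member's run backwards.

As the level changes, the methoxymethyl member's reaction energy shifts by -0.2 kcal/mol, the 3-furyl member's by -1.1 kcal/mol; that takes the difference from +5.2 kcal/mol to +4.3 kcal/mol: a change of 0.9 kcal/mol.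

For 141 counted pairs from 117 reactions of the class, 0.2 kcal/mol is the median size of a difference's change, 0.3 kcal/mol that of a reaction energy's shift; in eight pairs out of ten the change is 0.9 kcal/mol or less; a lower member is named at M06-2X/def2-TZVP in 108 pairs; at ωB97M-V/def2-TZVP that member stays lower in 105, gives way in none, and the call is too close in 3; this pair is one of the pairs counted for the class.

In the case of one more pair from this class, the difference at M06-2X/def2-TZVP serves as the estimate at ωB97M-V/def2-TZVP, to within 0.9 kcal/mol eight times out of ten; of the 108 ranked pairs the ranking survives in 105; a difference changes by 0.2 kcal/mol in the median, a reaction energy on its own shifts by 0.3 kcal/mol: more, though not twice as much; the counts compare one setting with the other and give no verdict on either level.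

This pair's own difference changes by 0.9 kcal/mol between the two settings, within the rule's 0.9 kcal/mol; and the methoxymethyl member keeps the lower reaction energy from M06-2X/def2-TZVP to ωB97M-V/def2-TZVP.

How often such an estimate holds was counted on some computed cases of the class; for further cases it may hold less often.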